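`Cl[C:1]#[CH:2].C[B:3](Cl)[Cl:8]>>C[B:3](Cl)/[C:1](Cl)=[CH:2]\[Cl:8]`

`CC(C)C[C:1]#[CH:2].C[B:3](Cl)[Cl:8]>>CC(C)C/[C:1](=[CH:2]/[Cl:8])[B:3](C)Cl`

The two reactions drawn here belong to one class: read from left to right, each is a haloboration of an alkyne, boron and the halogen adding to one side over four centres.

One group separates the two reactions: on C1 of the alkyne, the chloro member carries a chlorine atom and the isobutyl member an isobutyl group, attached through its methylene carbon. The rest of the two drawings is common to both. In each alkyne C1 is triply bonded to C2, and C2 bears a hydrogen atom, giving a terminal alkyne. The partner in both members is dichloro(methyl)borane, in which the boron atom B3 holds a methyl group and two chlorine atoms, one of them Cl8. Two bonds form and one breaks: C1-B3 forms, C2-Cl8 forms, and B3-Cl8 breaks. C1-C2 drops to a double bond. The varied group sits directly on C1, an atom that gains a bond, and it stays attached there throughout. Each product is a substituted alkene. In the chloro member's product, C1 holds its chlorine atom and B3, which keeps its methyl group and its other chlorine atom. In the isobutyl member's product, C1 holds the isobutyl group and that same boron unit. In both products, C2 holds its hydrogen atom and Cl8.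

All barriers here are electronic energies from one level, B3LYP-D3(BJ)/def2-SVP; each structure is the one optimised in the gas phase, with the solvent model added by a single-point calculation; the zero of both barriers is the separated molecules; two barriers that lie 1.0 kcal/mol or less apart count as too close to call.

The chloro member's barrier stands at 18.8 kcal/mol and the isobutyl member's at 15.4 kcal/mol in the gas phase; the isobutyl member's is the lower by 3.4 kcal/mol.

For the chloro member the barrier in a conductor-like polarizable continuum model of toluene is 17.6 kcal/mol, for the isobutyl member it is 14.2 kcal/mol; between the two lies a gap of 3.4 kcal/mol, the isobutyl member being the lower.

The chloro member's barrier moves by -1.2 kcal/mol from the gas phase to the conductor-like model of toluene, the isobutyl member's by -1.2 kcal/mol: taken as the isobutyl member's barrier less the chloro member's, the gap is -3.4 kcal/mol before the change and after, the same to the tenth.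

Across 50 counted pairs of 59 reactions in this class, barriers move by 1.9 kcal/mol in the median, gaps by 0.2 kcal/mol, each taken without its sign; in eight of ten pairs the gap moves by 1.0 kcal/mol at most; of the 34 pairs whose gap is called in the gas phase, the order in the conductor-like model of toluene is the same in 32, the reverse in none and too close to call in 2; this pair is among those counted.

If a further pair of this class is in question, the gap in the conductor-like model of toluene is estimated as the gap in the gas phase, plus or minus 1.0 kcal/mol in eight cases of ten; a barrier by itself moves by 1.9 kcal/mol in the median, at least twice as far as a gap (0.2 kcal/mol); these numbers are on the change of medium alone, not on how true the continuum model is.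

Worked on this pair: a move of 0.0 kcal/mol, within the allowance of 1.0 kcal/mol; the pair's order holds: the isobutyl member has the lower barrier in the gas phase and in the conductor-like model of toluene.

How often such an estimate holds was counted on some computed cases of the class; for further cases it may hold less often.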